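One group is changed between the two reactants. In `C[C:3](=[C:9]=O)/[C:5](C)=[CH:4]/N` the alkene carbon C4 carries an amino group; in `C[C:3](=[C:9]=O)/[C:5](C)=[CH:4]/C` the same carbon carries a methyl group. Everything else is alike: a ketene carbon C9 on C3, a methyl group on C3, a methyl group on C5, and the double bond from C5 to C4.

Where does the change sit relative to the reacting atoms? The step is `C[C:3](=[C:9]=O)/[C:5](C)=[CH:4]/N>>C[C@@:3]12[C:9](=O)[C@:5]1(C)[C@H:4]2N` for the amino member. Two bonds must be made: C3-C4 forms and C5-C9 forms, and the four reacting atoms lie in one ring at the transition state. The product is a bicyclic ketone of two fused three-membered rings. C4 is an end of one of the new bonds, and the varied group is attached directly to it.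

What does the exchange do to the height of the climb? For the energies, barriers are counted from the minimum at the reactant end of the path; unless something else is named they are given in electronic energy, in the gas phase, at ωB97M-V/def2-TZVP//B3LYP-D3(BJ)/def2-SVP. The calculation gives that going from the methyl member to the amino member lowers the barrier in electronic energy above the minimum at the reactant end of the path at ωB97M-V/def2-TZVP//B3LYP-D3(BJ)/def2-SVP in the gas phase by 14.4 kcal/mol, from 59.0 kcal/mol to 44.6 kcal/mol.

Where does the step end in each case? According to the calculation, the reaction energy in electronic energy between the minima at the two ends of the path at ωB97M-V/def2-TZVP//B3LYP-D3(BJ)/def2-SVP in the gas phase for the methyl member, 17.4 kcal/mol, is lower than that for the amino member, 18.5 kcal/mol.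

How does the transition state look in each member? The bond at the substituted carbon is the one to ask about at the start. A note on terms comes in here: the charges are IAO charges and the bond orders are of Wiberg's kind, in the IAO basis, at B3LYP-D3(BJ)/def2-SVP. The calculation finds that the two members are about the same in the C3-C4 distance and the charge on C9, all at the transition state.

How does this bond stand against the other new bond within each member? In the calculation, C3-C4 at the transition state of the amino member, 2.17 Å, is longer than C5-C9, 1.61 Å, and at the transition state of the amino member, C5-C9 is further along than C3-C4. Turning to the methyl member, C5-C9 at the transition state of the methyl member, 1.65 Å, is shorter than C3-C4, 2.14 Å, and C5-C9 is further along than C3-C4 at the transition state of the methyl member.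

Does the bond to the ketene carbon differ between the two? The calculation gives that C5-C9 at the transition state of the methyl member, 1.65 Å, is longer than that bond at the transition state of the amino member, 1.61 Å. As for the place along the path, the transition state is central in both members.

What charge sits on the carbon that bears the varied group? The calculation finds that the charge on C4 at the transition state of the amino member, 0.06 e, is more positive than that at the transition state of the methyl member, -0.04 e.

What about its neighbour in the chain, the atom that bonds to the ketene carbon? There, by the calculation, the charge on C5 at the transition state of the amino member, -0.06 e, is more negative than that at the transition state of the methyl member, 0.00 e.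

That leaves C3, the partner of C4 in the new bond. For this atom the calculation gives that the charge on C3 at the transition state of the methyl member, -0.11 e, is more positive than that at the transition state of the amino member, -0.16 e.

Does the charge on C3 go along with the barrier in this pair?

In this pair the lower barrier in electronic energy above the minimum at the reactant end of the path at ωB97M-V/def2-TZVP//B3LYP-D3(BJ)/def2-SVP in the gas phase goes with the more negative charge on C3 at the transition state.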